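`C[Si](C)(C)C[C:1]1=[C:2](C)[CH2:8][N:7]=[N:3][CH2:9]1`

C9-N3 and C8-N7 are the two bonds that have to break in `C[Si](C)(C)C[C:1]1=[C:2](C)[CH2:8][N:7]=[N:3][CH2:9]1>>C[Si](C)(C)C[C:1]([C:2](C)=[CH2:8])=[CH2:9].[N:3]#[N:7]`. As drawn, from left to right, this step is a retro-Diels-Alder loss of dinitrogen from a 3,6-dihydropyridazine to a diene. Nothing new gets made between atoms that start apart: every other change on my list sits on a pair of atoms already bonded to each other. The reactant, `C[C:2]1=[C:1](C[Si](C)(C)C)[CH2:9][N:3]=[N:7][CH2:8]1`, is a six-membered ring of four carbons and two nitrogens. Going round it: C1, C2, C8, N7, N3, C9, then back to C1. It holds two double bonds, C1-C2 between carbons and N7-N3 between nitrogens. C8 and C9 are the ring's two methylene carbons, each joining a nitrogen to an alkene carbon: C8 links C2 to N7, and C9 links C1 to N3. Neither nitrogen carries a hydrogen or a substituent. The substituents all sit on the alkene carbons. C2 bears a methyl group. C1 bears a trimethylsilylmethyl group, attached through its methylene carbon, with silicon one atom out from the ring and three methyl groups on silicon. So the two halves of the ring differ: C9 is the methylene next to the silyl-bearing carbon, C8 the methylene next to the methyl-bearing carbon. None of the substituent bonds is on the list of changes. With both carbon-nitrogen bonds broken, C9-C1 rises to a double bond, C2-C8 rises to a double bond and C1-C2 drops to a single bond. N7-N3 rises to a triple bond, and those two nitrogens leave as dinitrogen, `N#N`. The ring is open in `[CH2:8]=[C:2](C)[C:1](=[CH2:9])C[Si](C)(C)C`: a diene with C8 and C9 as terminal methylene ends, the methyl group on C2 and the trimethylsilylmethyl group on C1. Electronic energies in the gas phase, barriers from the reactant at its lowest located minimum; both levels on geometries from B3LYP-D3(BJ)/def2-SVP. This step's barrier is 12.9 kcal/mol at B3LYP/def2-SVP and 12.5 kcal/mol at B3LYP-D3(BJ)/def2-SVP: it moves by -0.4 kcal/mol. For that change the class's median is -0.2 kcal/mol over 326 steps computed alike; eight of ten lie between -0.8 kcal/mol and +0.4 kcal/mol; this step lies inside that span. The class's median move, -0.2 kcal/mol, is small: what counts on a next step of this class computed alike is the allowance: the barrier at B3LYP/def2-SVP with the median added came within 0.6 kcal/mol of the barrier at B3LYP-D3(BJ)/def2-SVP in eight of ten or more of these steps. Held against this step: the sum, 12.7 kcal/mol, lies 0.2 kcal/mol from the barrier at B3LYP-D3(BJ)/def2-SVP, 12.5 kcal/mol: inside the allowance.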